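I look at the drawing of the reactant, `O=[C:3]1[CH2:5][CH:9]=[CH:1][C@H:8](c2ccco2)[O:4]1`. What sits on the reacting atoms? C3 is a carbonyl carbon, and its exocyclic oxygen stays put. C5 is a methylene group between C3 and the alkene carbon C9. C9 is double-bonded to C1, and C1 is joined to C8. C8 carries one hydrogen and the furan ring. O4 links C8 back to C3. The reactant is a six-membered ring.

Now the products. One is carbon dioxide, `O=[C:3]=[O:4]`, built from C3, O4 and the carbonyl oxygen. The other is the diene `[CH2:5]=[CH:9]/[CH:1]=[CH:8]\c1ccco1`, with its chain running C8, C1, C9, C5 and the furan ring still on C8. No bond of the furan ring changes.

I can write down the bookkeeping at once. Two bonds break: C5-C3 and C8-O4. C5-C9 rises to a double bond. C1-C8 rises to a double bond. O4-C3 rises to a double bond. C9-C1 drops to a single bond.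

As drawn, from left to right, this step is a retro-hetero-Diels-Alder loss of carbon dioxide from a 3,6-dihydro-2-pyranone to a diene.

What would one guess from the structures alone? One would expect the two breaking bonds to behave differently. The forecaster reasoned that C8-O4 would stretch at low cost because character developing at C8 would spread into the furan ring and the alkene. The forecaster expected C5-C3 to break easily only once C3 had begun to go linear, which would need O4 to be partly freed first. So C8-O4 should lead clearly and C5-C3 should lag. The forecaster pictured a single transition state with two recognisable stages. The first stage would be largely carbon-oxygen stretching, and the carbon-carbon cleavage would come after the saddle.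

The height was a separate estimate. The forecaster reasoned that rupturing the strong bond to the carbonyl carbon would be costly. It reasoned that the furyl group, the allylic position of C8 and the stable carbon dioxide fragment would lower that cost appreciably. The forecaster judged that the saddle would sit roughly midway. Reactant and products should lie close in energy, and at the saddle one bond should be largely broken and the other partly stretched.

I now walk the path. What follows is electronic energy at B3LYP-D3(BJ)/def2-SVP in the gas phase wherever nothing else is named, with each barrier counted from the minimum at the reactant end of the path. By bond order is meant the Wiberg bond order in the IAO basis.

I fix my eye on the two breaking bonds and read them at an opening point. At 4% of the stretch of the path in which the bonds change the electronic energy at B3LYP-D3(BJ)/def2-SVP in the gas phase is 10.2 kcal/mol above the minimum at the reactant end of the path, with C5-C3 at 1.52 Å (bond order 0.95), C8-O4 at 1.64 Å (0.79).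

Next I want the top of the climb. Where is the transition state? The transition state comes at 57% of the stretch of the path in which the bonds change. The blind forecast that the transition state would be central holds: judged by how far the bond changes have come, the transition state is central.

What do the two breaking bonds look like at that point? At 57% of the stretch of the path in which the bonds change the electronic energy at B3LYP-D3(BJ)/def2-SVP in the gas phase is 35.7 kcal/mol above the minimum at the reactant end of the path, with C5-C3 at 1.75 Å (bond order 0.63), C8-O4 at 2.30 Å (0.21).

I take the height of that saddle next. The calculation gives a barrier in electronic energy above the minimum at the reactant end of the path at B3LYP-D3(BJ)/def2-SVP in the gas phase that comes to 35.7 kcal/mol. Beside it stands a barrier in electronic energy above the minimum at the reactant end of the path at ωB97M-V/def2-TZVP//B3LYP-D3(BJ)/def2-SVP in the gas phase that comes to 45.0 kcal/mol. For the height, the blind forecast of 36.0 kcal/mol for the barrier in electronic energy above the minimum at the reactant end of the path at B3LYP-D3(BJ)/def2-SVP in the gas phase came out 0.3 kcal/mol too high, which counts as a hit.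

Do the bonds change together or one after the other? I compare the midpoints of the two changes. C8-O4 reaches half of its change at 38% of the stretch of the path in which the bonds change. C5-C3 reaches half of its change at 66% of that stretch. At the saddle, C8-O4 is further along than C5-C3 at the transition state. The blind forecast that C8-O4 would change before C5-C3 along the path holds: along the path C5-C3 lags behind C8-O4.

Now the shape of the path. The forecast that the path would run in two stages does not hold: the path runs in one stage.

I go past the saddle and read the same two bonds once more. At 74% of the stretch of the path in which the bonds change the electronic energy at B3LYP-D3(BJ)/def2-SVP in the gas phase is 30.9 kcal/mol above the minimum at the reactant end of the path, with C5-C3 at 1.97 Å (bond order 0.35), C8-O4 at 2.41 Å (0.07).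

The point at 74% of that stretch is not the path's end: its energy stands 34.3 kcal/mol above the minimum at the product end of the path. The whole step has a reaction energy of -3.4 kcal/mol in electronic energy between the minima at the two ends of the path at B3LYP-D3(BJ)/def2-SVP in the gas phase.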